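`O=[C:3]=[CH:6]C(F)(F)F.FC(F)(F)C=[C:2]=[O:7]`

I begin with the bonds. C6-C2 forms. C3-O7 forms. Those are the two new bonds, and the two molecules that supply them are copies of one another: `O=[C:3]=[CH:6]C(F)(F)F` and `FC(F)(F)C=[C:2]=[O:7]`. Each is a ketene with a trifluoromethyl group on the end carbon.

I read the roles off the labels. One molecule reacts through C3 and C6. C3 keeps its own oxygen as a carbonyl. The other molecule reacts through C2 and O7. C2 keeps its double bond to the carbon that bears the trifluoromethyl group. C6-C3 drops to a single bond. C2-O7 drops to a single bond.

I close the ring. C3, C6, C2 and O7 are the four ring atoms of `O=[C:3]1[C@@H:6](C(F)(F)F)/[C:2](=C\C(F)(F)F)[O:7]1`. It is a lactone with a double bond outside the ring at C2, and C6 is now a stereocentre.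

That is the step. Now I need a convention before I take any energy. In what I write next, the level is B3LYP-D3(BJ)/def2-SVP in the gas phase and the energies are given in electronic energy, unless something else is named; a barrier is counted from the separated molecules. The saddle point and the minima on both sides were optimised at that level, and every other level is a single point on those structures.

My questions are these. How high is the barrier at the level of the geometries? What does each of the other three levels give for the same saddle point? By how much does each differ from the first?

I take the barriers as one line: the barrier in electronic energy above the separated molecules in the gas phase, always with the saddle point and the minima on both sides as optimised at B3LYP-D3(BJ)/def2-SVP, comes to 20.5 kcal/mol at B3LYP-D3(BJ)/def2-SVP, 23.5 kcal/mol at M06-2X/6-311+G(d,p), 21.1 kcal/mol at PBE0-D3(BJ)/def2-TZVP and 24.3 kcal/mol at ωB97X-D/6-311+G(d,p).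

Then the reaction energies, in the same order of levels. At the level of the geometries the calculation finds a reaction energy of -26.7 kcal/mol in electronic energy between the separate, relaxed molecules of the two sides at B3LYP-D3(BJ)/def2-SVP in the gas phase. The next level yields a reaction energy of -23.9 kcal/mol in electronic energy between the separate, relaxed molecules of the two sides at M06-2X/6-311+G(d,p)//B3LYP-D3(BJ)/def2-SVP in the gas phase. After it I write down a reaction energy of -27.6 kcal/mol in electronic energy between the separate, relaxed molecules of the two sides at PBE0-D3(BJ)/def2-TZVP//B3LYP-D3(BJ)/def2-SVP in the gas phase. The fourth entry is a reaction energy of -24.2 kcal/mol in electronic energy between the separate, relaxed molecules of the two sides at ωB97X-D/6-311+G(d,p)//B3LYP-D3(BJ)/def2-SVP in the gas phase.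

Now the shifts of the barrier, level by level. Going from B3LYP-D3(BJ)/def2-SVP to M06-2X/6-311+G(d,p)//B3LYP-D3(BJ)/def2-SVP, in electronic energy in the gas phase, raises the barrier, counted from the separated molecules, by 3.0 kcal/mol. Going from B3LYP-D3(BJ)/def2-SVP to PBE0-D3(BJ)/def2-TZVP//B3LYP-D3(BJ)/def2-SVP, in electronic energy in the gas phase, moves the barrier, counted from the separated molecules, by 0.6 kcal/mol, which counts as about the same. Going from B3LYP-D3(BJ)/def2-SVP to ωB97X-D/6-311+G(d,p)//B3LYP-D3(BJ)/def2-SVP, in electronic energy in the gas phase, raises the barrier, counted from the separated molecules, by 3.7 kcal/mol.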